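Note to self on this one step, so I can calibrate later. The forecaster could see the drawn structures and the list of bonds that change; it could see no number from the calculation.

The step as drawn: `OC([C@@H]1[C@@H]2[C@@H](C([C@](OCC(F)(F)F)([O-:8])[NH2+:6]CCC)=NO2)CN1)=O.c1ccc[nH:3][c:1]1=[O:7]>>FC(F)(F)CO[C@@](C1[C@@H]2[C@H](ON=1)[C@@H](C(=O)O)NC2)([OH:8])[NH:6]CCC.[OH:7][c:1]1cccc[n:3]1`

The step is a proton relay by way of 2-pyridone which converts a zwitterionic tetrahedral adduct into the neutral one.

Reading the left side first. N6 carries a propyl group, H6 and one further hydrogen, and it bears a formal positive charge. O8 bears a formal negative charge. Both are bonded to the tetrahedral carbon, which also holds the trifluoroethoxy oxygen and a carbon of the bicyclic ring system. The pyridone carries H3 on its ring nitrogen N3, and O7 stands on C1. On the right side, the former H3 is bonded to O8, the former H6 is bonded to O7, and N6 and O8 carry no formal charge. Two bonds form, O8-H3 and H6-O7. Two bonds break, N6-H6 and N3-H3.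

The forecaster reasoned that the separated charges would make the left side a very high-energy species in the gas phase. It expected both proton transfers to run downhill. It pictured the reactant minimum as a shallow basin. It argued that zero-point loss in the stretching modes of the moving protons should erase much of the electronic barrier. It guessed a free-energy barrier from these points.

For the lengths, the forecaster judged the alkoxide's pull on H3 to be the main driving force. H3 should stand close to O8 at the transition state, with O8-H3 only moderately longer than a normal bond. H6 should respond to the charge building on O7 as H3 leaves. N6-H6 should be stretched only modestly beyond its normal length at the saddle point.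

Now the calculation.

Coordinates and energies were taken from a neural network potential named OrbMol v2. Gas-phase free energy (Grimme's treatment of low modes, 298 K, 1 atm) is meant, counted from the minimum on the reactant side; at the start of the path the molecules lie together as one complex.

How high is the climb? The computation returns a barrier of 1.7 kcal/mol. The blind forecast of 2.5 kcal/mol for the barrier ended up 0.8 kcal/mol too high. Between the two sides comes a reaction energy of -2.0 kcal/mol from one end of the path to the other, with the products together as one complex. The barrier starts from a single conformer and arrangement of the partners, and a lower one may exist.

On to the geometry, beginning with H3 and its new partner. The optimised structures have O8-H3 at 1.00 Å at the path's end, and O8-H3 at 1.37 Å at the saddle point. The guess of 1.15 Å for O8-H3 was 0.22 Å too short. Now the second new bond, set beside that one: O8-H3 at the saddle, 1.37 Å, is longer than H6-O7, 1.16 Å. At the pyridone nitrogen the computed geometries show N3-H3 at 1.04 Å at the reactant end and N3-H3 at 1.14 Å at the transition state.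

How far has each bond changed at the saddle point? GFN2-xTB yielded the bond orders, of Wiberg's kind. The two new bonds to oxygen show an O8-H3 bond order of 0.27 in the transition state and an H6-O7 bond order of 0.50. On the pyridone, the calculation shows an N3-H3 bond order of 0.62 and an O7-C1 bond order of 1.32.

The remaining bond sits at the propylamine nitrogen, with an N6-H6 bond order of 0.36. Its lengths in the computed geometries are N6-H6 at 1.05 Å at the start of the path and N6-H6 at 1.35 Å in the transition structure. The forecast of 1.18 Å for N6-H6 lay 0.17 Å too short. The potential approximates ωB97M-V in def2-TZVPD. The energy of the saddle point was lowered by three tenths of a kcal/mol, to match DFT on similar steps.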